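What can be read off the drawings before any energy is asked for? The diene `Cl[C:3]1=[CH:8][CH:1]=[CH:4]C1` is a five-membered carbon ring with a chlorine on C3, one end of its diene unit; the other end, C4, carries only hydrogen, and both ends are joined to the ring's methylene group. The partner `[O:6]=[CH:2]C(F)(F)F` is an aldehyde whose carbonyl carbon C2 bears a trifluoromethyl group. In the product `FC(F)(F)[C@@H:2]1[O:6][C@@:3]2(Cl)[CH:8]=[CH:1][C@@H:4]1C2` C4-C2 is a new bond and C3-O6 is a new bond. C4-C1 drops to a single bond, C8-C3 drops to a single bond, C2-O6 drops to a single bond, and C1-C8 rises to a double bond. The chlorine ends up on a bridgehead carbon that also carries the ring oxygen. At the saddle point the reacting atoms form a ring of six, in the exo arrangement.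

How high should the climb be? The forecaster reasoned that the trifluoromethyl group would make the aldehyde a more willing partner than an ordinary aldehyde. It reasoned that a cyclic diene would pay no conformational price. The forecaster thought that chlorine and oxygen on one carbon would stabilise the product. Against this, the forecaster argued that a strong carbonyl pi bond would be given up for a carbon-oxygen sigma bond that should repay less than a carbon-carbon bond. It therefore expected a smaller release of energy than an all-carbon case would give, and it expected a barrier that would be neither low nor high.

A number means nothing until its terms are fixed: the level is ωB97M-V/def2-TZVP//B3LYP-D3(BJ)/def2-SVP in the gas phase and the energies are given in electronic energy, unless something else is named; a barrier is counted from the separated molecules. On those terms the saddle point stands at a barrier of 12.2 kcal/mol in electronic energy above the separated molecules at ωB97M-V/def2-TZVP//B3LYP-D3(BJ)/def2-SVP in the gas phase. The blind forecast of 19.0 kcal/mol for the barrier in electronic energy above the separated molecules at ωB97M-V/def2-TZVP//B3LYP-D3(BJ)/def2-SVP in the gas phase was 6.8 kcal/mol too high. The two sides of the equation are linked by a reaction energy of -20.8 kcal/mol in electronic energy between the separate, relaxed molecules of the two sides at ωB97M-V/def2-TZVP//B3LYP-D3(BJ)/def2-SVP in the gas phase. As to that quantity, the blind forecast of -17.0 kcal/mol for the reaction energy in electronic energy between the separate, relaxed molecules of the two sides at ωB97M-V/def2-TZVP//B3LYP-D3(BJ)/def2-SVP in the gas phase was 3.8 kcal/mol too high.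

From where else can one count? The two molecules form a complex on the way in, and from it the calculation finds a barrier of 17.0 kcal/mol in electronic energy above the complex of the two partners at ωB97M-V/def2-TZVP//B3LYP-D3(BJ)/def2-SVP in the gas phase. At the geometry's own level, counted from the complex of the two partners the barrier in electronic energy at B3LYP-D3(BJ)/def2-SVP in the gas phase is 7.6 kcal/mol higher than counted from the separated molecules. The depth of the complex is no sharp number here: in a double-zeta basis close partners borrow each other's basis functions, and that lowers both the complex and the transition state by a few kcal/mol against the separated molecules.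

What does the choice of level do with the geometries kept fixed? Keeping the structures of the saddle point and of the minima on both sides as B3LYP-D3(BJ)/def2-SVP gave them, the barrier in electronic energy above the separated molecules in the gas phase is 7.4 kcal/mol at B3LYP-D3(BJ)/def2-SVP, 14.1 kcal/mol at B3LYP/6-31G(d), 12.0 kcal/mol at B3LYP-D3(BJ)/def2-TZVP, 9.2 kcal/mol at M06-2X/6-31G(d) and 12.2 kcal/mol at ωB97M-V/def2-TZVP. One shift may be named singly: set against B3LYP-D3(BJ)/def2-SVP, B3LYP-D3(BJ)/def2-TZVP//B3LYP-D3(BJ)/def2-SVP raises the barrier, counted from the separated molecules, by 4.6 kcal/mol, both in electronic energy in the gas phase.

What does a surrounding medium do? For the polar case, going from the gas phase to the SMD (solvation model based on density) continuum model of acetonitrile at B3LYP-D3(BJ)/def2-SVP, in electronic energy, moves the barrier, counted from the separated molecules, by 0.4 kcal/mol, which counts as about the same. For the other medium, going from the gas phase to the SMD (solvation model based on density) continuum model of toluene at B3LYP-D3(BJ)/def2-SVP, in electronic energy, moves the barrier, counted from the separated molecules, by 0.3 kcal/mol, which counts as about the same.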